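Start with the groups you can read straight off this drawing: `C[C:7](=O)[N:3](C)/[C:4](C)=[N:6]/c1ccccc1Cl>>C[C:7](=O)[N:6](c1ccccc1Cl)/[C:4](C)=[N:3]/C`. On the left, an acetyl group sits on N3. Its carbonyl carbon is C7, which bears a methyl group and a doubly bonded oxygen. N3 also carries a methyl group and a single bond to C4. C4 bears a methyl group of its own and a double bond to N6. And what sits on N6? An aryl group: a benzene ring with a chlorine on the ring carbon next to the one attached to N6. As drawn, from left to right, this step is a 1,3-shift of an acyl group between the two nitrogens of an amidine.

Which atoms take part? Look at C4: both nitrogens are bonded to it, so N3 and N6 stand one atom apart, and C7 is attached to N3 alone. Which bonds change? There are four, all among C7, N3, C4 and N6. C7-N3 breaks. C7-N6 forms. N3-C4 rises to a double bond. C4-N6 drops to a single bond. What is new in the product, `C/[N:3]=[C:4](\C)[N:6]([C:7](C)=O)c1ccccc1Cl`? N6 now bears the acetyl group, the aryl ring and a single bond to C4, while N3 bears its methyl group and a double bond to C4. What stays as drawn? The chlorine and its ring, the oxygen on C7, and the methyl groups on C7, N3 and C4 keep their attachments. Both molecules are neutral, and neither side of the arrow carries a formal charge.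

Gas phase, electronic energies, barriers from the reactant at its lowest located minimum; the geometries come from B3LYP-D3(BJ)/def2-SVP. Between B3LYP-D3(BJ)/def2-SVP and B3LYP-D3(BJ)/def2-TZVP this step's barrier moves by -0.3 kcal/mol: from 31.1 kcal/mol to 30.8 kcal/mol. Over 49 steps of the class, computed alike, that change has a median of +0.2 kcal/mol; its middle eight tenths run from -0.4 kcal/mol to +1.0 kcal/mol: this step lies inside that span. Between B3LYP-D3(BJ)/def2-SVP and B3LYP-D3(BJ)/def2-TZVP the class's median move is small, +0.2 kcal/mol: on a next step of this class computed alike it is the allowance that counts: 0.8 kcal/mol around the barrier at B3LYP-D3(BJ)/def2-SVP with the median added, as in eight of ten or more of these steps. This step's own sum, 31.3 kcal/mol, misses its barrier at B3LYP-D3(BJ)/def2-TZVP by 0.5 kcal/mol: within the allowance; taken as it is, the barrier at B3LYP-D3(BJ)/def2-SVP misses that at B3LYP-D3(BJ)/def2-TZVP by 0.3 kcal/mol; this step is one of the 49 steps counted.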